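Of the bonds to be made and broken in `O=[C:6]1[CH2:5]/[C:7](=C/OC(F)(F)F)[O:8]1>>O=[C:6]=[CH2:5].FC(F)(F)OC=[C:7]=[O:8]`, C5-C7 and C6-O8 break and no new link between separate atoms forms, and one molecule comes apart into two. The reactant is a lactone whose ring holds four atoms, one of them oxygen. Within that ring, C6 is the carbonyl carbon, joined to the ring oxygen O8 and to C5, a methylene carbon that bears two hydrogens and no other group. C7 links C5 to O8 and carries a double bond to a carbon outside the ring. That outer carbon bears one hydrogen and a trifluoromethoxy group, attached through its oxygen. C5-C6 rises to a double bond, and C5 and C6 leave as the unsubstituted ketene, with C6 bearing two double bonds, one to C5 and one to its carbonyl oxygen. O8-C7 rises to a double bond, and C7 now bears two double bonds as well, one to O8 and one to the outer carbon, as the central atom of a second ketene that holds the trifluoromethoxy group.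

As drawn, this reaction is a [2+2] cycloreversion of a 4-alkylidene beta-lactone to two ketenes; a card (a summary in numbers, counted over reactions of one class) of that class is counted over 54 such reactions that we have computed ourselves; they all start from a beta-lactone with no group at position 3 and an exocyclic double bond at position 4 whose outer carbon bears either one group or methyl and a second group, a 4-isopropylidene beta-lactone with one group at position 3, or a 4-methylene beta-lactone with methyl and a second group at position 3. Energies are electronic energies at ωB97M-V/def2-TZVP//B3LYP-D3(BJ)/def2-SVP in the gas phase; a barrier counts from the minimum at the reactant end of the path. 49.7 kcal/mol is the card's median barrier, and 45.1 kcal/mol to 54.1 kcal/mol holds eight of ten of its barriers. Tried on its own members, each left out in turn, the median of the others misses the calculated barrier by 2.6 kcal/mol on the mean; 52% of these estimates lie within two kcal/mol. The estimate for this reaction is 49.7 kcal/mol: the median of the members beside it. Computed for this reaction itself, the barrier is 46.8 kcal/mol. Held against the range that eight in ten of the card's barriers fill, this barrier lies inside it. 2.9 kcal/mol too high: so the estimate came out, a miss about as large as the card's mean error of 2.6 kcal/mol. At the saddle point, the card has C5-C7 between 1.61 Å and 1.77 Å in eight of ten reactions and estimates 1.65 Å; calculated: 1.62 Å; the card has C6-O8 between 2.32 Å and 2.46 Å in eight of ten reactions and estimates 2.42 Å; calculated: 2.40 Å.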